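In `C/[CH:9]=[N+:5](/C)[O-:2].C[C:8]#[C:1]c1ccccn1>>C[C@H:9]1[N:5](C)[O:2][C:1](c2ccccn2)=[C:8]1C`, the nitrone carbon C9 carries a methyl group and one hydrogen, N5 carries a second methyl group and the formal positive charge, and O2 bears the formal negative charge. On the alkyne, C8 carries a methyl group, and C1 bears a pyridine ring joined through the ring carbon next to the ring nitrogen. As drawn, from left to right, this step is a 1,3-dipolar cycloaddition of a nitrone to an alkyne. Two new bonds form, C9-C8 and O2-C1. As drawn, C8-C1 drops to a double bond and C9-N5 drops to a single bond. The product holds a five-membered ring of O2, C1, C8, C9 and N5.

The forecaster reasoned that the linear alkyne would have to bend on the way to the ring. It expected the methyl groups on C8 and C9 to add to the barrier, along with the twist of the nitrogen methyl as N5 pyramidalises. The forecaster judged that turning two pi bonds into two sigma bonds should be strongly exothermic. It also expected the pyridine ring and the ring oxygen to stabilise the new double bond.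

How high is the step? The setting, unless another is named: electronic energy, ωB97M-V/def2-TZVP//B3LYP-D3(BJ)/def2-SVP, the gas phase, with a barrier measured from the separated molecules. The calculation places the saddle point at a barrier of 16.2 kcal/mol in electronic energy above the separated molecules at ωB97M-V/def2-TZVP//B3LYP-D3(BJ)/def2-SVP in the gas phase. On the height of that saddle point, the blind forecast of 14.0 kcal/mol for the barrier in electronic energy above the separated molecules at ωB97M-V/def2-TZVP//B3LYP-D3(BJ)/def2-SVP in the gas phase proved 2.2 kcal/mol too low.

Zero-point energy enters in a barrier of 17.4 kcal/mol in electronic energy with zero-point energy above the separated molecules at ωB97M-V/def2-TZVP//B3LYP-D3(BJ)/def2-SVP in the gas phase. The enthalpy of activation is the difference in enthalpy between the saddle point and the starting molecules, with zero-point and thermal energy included. The saddle point then stands at a barrier of 16.8 kcal/mol in enthalpy above the separated molecules at ωB97M-V/def2-TZVP//B3LYP-D3(BJ)/def2-SVP in the gas phase. Turning to free energy, the calculation has a barrier of 31.2 kcal/mol in free energy (harmonic, 1 atm) above the separated molecules at ωB97M-V/def2-TZVP//B3LYP-D3(BJ)/def2-SVP in the gas phase. A separate treatment of the low modes gives a barrier of 31.4 kcal/mol in free energy (low modes after Grimme, 1 atm) above the separated molecules at ωB97M-V/def2-TZVP//B3LYP-D3(BJ)/def2-SVP in the gas phase. The change of standard state comes next, with a barrier of 29.3 kcal/mol in free energy (harmonic, 1 M) above the separated molecules at ωB97M-V/def2-TZVP//B3LYP-D3(BJ)/def2-SVP in the gas phase and a barrier of 29.5 kcal/mol in free energy (low modes after Grimme, 1 M) above the separated molecules at ωB97M-V/def2-TZVP//B3LYP-D3(BJ)/def2-SVP in the gas phase.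

The count may also begin elsewhere. The climb then comes out as a barrier of 22.2 kcal/mol in electronic energy above the complex of the two partners at ωB97M-V/def2-TZVP//B3LYP-D3(BJ)/def2-SVP in the gas phase. The same zero yields a barrier of 25.3 kcal/mol in free energy (harmonic, 1 atm) above the complex of the two partners at ωB97M-V/def2-TZVP//B3LYP-D3(BJ)/def2-SVP in the gas phase.

A second level of theory measures the gap between the two zeros. Counted from the complex of the two partners the barrier in electronic energy at B3LYP-D3(BJ)/def2-SVP in the gas phase is 8.9 kcal/mol higher than counted from the separated molecules. The depth of the complex is no sharp number here: in a double-zeta basis close partners borrow each other's basis functions, and that lowers both the complex and the transition state by a few kcal/mol against the separated molecules.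

The step leads to a stable ring. The calculation finds a -49.2 kcal/mol reaction energy in electronic energy between the separate, relaxed molecules of the two sides at ωB97M-V/def2-TZVP//B3LYP-D3(BJ)/def2-SVP in the gas phase. The blind forecast of -42.0 kcal/mol for the reaction energy in electronic energy between the separate, relaxed molecules of the two sides at ωB97M-V/def2-TZVP//B3LYP-D3(BJ)/def2-SVP in the gas phase proved 7.2 kcal/mol too high. The path has a -43.2 kcal/mol reaction energy in electronic energy between the minima at the two ends of the path at ωB97M-V/def2-TZVP//B3LYP-D3(BJ)/def2-SVP in the gas phase. It also has a -40.7 kcal/mol reaction energy in electronic energy between the minima at the two ends of the path at B3LYP-D3(BJ)/def2-SVP in the gas phase.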